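The reaction as drawn, `C/[N:9]=[C:3](\[O:8]C)[C:2](C)=[C:1]=[O:7]>>C[N:9]=[C:3]=[C:2](C)[C:1]([O:8]C)=[O:7]`, puts a methoxy group on C3 through O8. C3 also carries N9, which bears a methyl group. Next to C3 stands C2 with a methyl group of its own, and C2 is joined to C1, the central carbon of the ketene that ends in O7. As drawn, from left to right, this step is a 1,3-shift that turns an imidoylketene into an oxoketenimine. O8-C1 forms and O8-C3 breaks, so the methoxy group passes from C3 to C1. C3-C2 rises to a double bond and C2-C1 drops to a single bond.

The forecaster reasoned that the in-plane lone pair on O8 would attack C1 and that no orbital twisting would be needed. The forecaster argued that the orbitals involved would be orthogonal to the out-of-plane pi system. The forecaster pictured a tight cyclic transition state through O8, C3, C2 and C1. The forecaster judged that this tightness and a strong carbon-oxygen single bond would push the barrier up. For the overall change, the forecaster reasoned that the product would trade a ketene and an imidate for a ketenimine and a methyl ester. The forecaster thought that the ester carbonyl would be a strong bonding arrangement, and that conjugation with the ketenimine would stabilise the ester further. A clearly downhill reaction would be the expected result.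

How high is the climb? Unless something else is named, an energy here is an electronic energy at ωB97M-V/def2-TZVP on geometries from B3LYP-D3(BJ)/def2-SVP in the gas phase, and a barrier is counted from the reactant at its lowest located minimum. The calculation finds a 22.1 kcal/mol barrier in electronic energy above the reactant at its lowest located minimum at ωB97M-V/def2-TZVP//B3LYP-D3(BJ)/def2-SVP in the gas phase. Concerning that climb, the blind forecast of 27.0 kcal/mol for the barrier in electronic energy above the reactant at its lowest located minimum at ωB97M-V/def2-TZVP//B3LYP-D3(BJ)/def2-SVP in the gas phase lies 4.9 kcal/mol over the calculated value.

With zero-point energy included, the same saddle point stands at a 21.0 kcal/mol barrier in electronic energy with zero-point energy above the reactant at its lowest located minimum at ωB97M-V/def2-TZVP//B3LYP-D3(BJ)/def2-SVP in the gas phase. The enthalpy of activation is the enthalpy difference between the saddle point and the reactant, with zero-point and thermal terms added to the electronic energy. In these terms the saddle point has a 20.8 kcal/mol barrier in enthalpy above the reactant at its lowest located minimum at ωB97M-V/def2-TZVP//B3LYP-D3(BJ)/def2-SVP in the gas phase. Free energy comes next, with a 21.3 kcal/mol barrier in free energy (harmonic, 1 atm) above the reactant at its lowest located minimum at ωB97M-V/def2-TZVP//B3LYP-D3(BJ)/def2-SVP in the gas phase and, in the other standard state, a 21.3 kcal/mol barrier in free energy (harmonic, 1 M) above the reactant at its lowest located minimum at ωB97M-V/def2-TZVP//B3LYP-D3(BJ)/def2-SVP in the gas phase. The low-mode treatment brings a 21.1 kcal/mol barrier in free energy (low modes after Grimme, 1 atm) above the reactant at its lowest located minimum at ωB97M-V/def2-TZVP//B3LYP-D3(BJ)/def2-SVP in the gas phase and, for the other standard state, a 21.1 kcal/mol barrier in free energy (low modes after Grimme, 1 M) above the reactant at its lowest located minimum at ωB97M-V/def2-TZVP//B3LYP-D3(BJ)/def2-SVP in the gas phase.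

The geometries can stay while the functional and basis set change. With the saddle point and the minima on both sides kept as optimised at B3LYP-D3(BJ)/def2-SVP, the barrier in electronic energy above the reactant at its lowest located minimum in the gas phase comes to 19.4 kcal/mol at B3LYP-D3(BJ)/def2-SVP, 19.4 kcal/mol at B3LYP-D3(BJ)/def2-TZVP, 19.0 kcal/mol at PBE0-D3(BJ)/def2-TZVP and 22.1 kcal/mol at ωB97M-V/def2-TZVP. Set against the geometry's own level, going from B3LYP-D3(BJ)/def2-SVP to B3LYP-D3(BJ)/def2-TZVP//B3LYP-D3(BJ)/def2-SVP, in electronic energy in the gas phase, moves the barrier, counted from the reactant at its lowest located minimum, by 0.0 kcal/mol, which counts as about the same. In the same comparison, going from B3LYP-D3(BJ)/def2-SVP to PBE0-D3(BJ)/def2-TZVP//B3LYP-D3(BJ)/def2-SVP, in electronic energy in the gas phase, moves the barrier, counted from the reactant at its lowest located minimum, by 0.4 kcal/mol, which counts as about the same.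

Continuum models come last. Going from the gas phase to a conductor-like polarizable continuum model of acetonitrile at B3LYP-D3(BJ)/def2-SVP, in electronic energy, moves the barrier, counted from the reactant at its lowest located minimum, by 0.9 kcal/mol, which counts as about the same; going from the gas phase to the SMD (solvation model based on density) continuum model of acetonitrile at B3LYP-D3(BJ)/def2-SVP, in electronic energy, moves the barrier, counted from the reactant at its lowest located minimum, by 0.8 kcal/mol, which counts as about the same. For the second solvent, going from the gas phase to a conductor-like polarizable continuum model of toluene at B3LYP-D3(BJ)/def2-SVP, in electronic energy, moves the barrier, counted from the reactant at its lowest located minimum, by 0.4 kcal/mol, which counts as about the same; going from the gas phase to the SMD (solvation model based on density) continuum model of toluene at B3LYP-D3(BJ)/def2-SVP, in electronic energy, moves the barrier, counted from the reactant at its lowest located minimum, by 0.6 kcal/mol, which counts as about the same.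

The step closes with a -11.7 kcal/mol reaction energy in electronic energy between the minima at the two ends of the path at ωB97M-V/def2-TZVP//B3LYP-D3(BJ)/def2-SVP in the gas phase. The calculation also has a -11.7 kcal/mol reaction energy in electronic energy between the separate, relaxed molecules of the two sides at ωB97M-V/def2-TZVP//B3LYP-D3(BJ)/def2-SVP in the gas phase. The blind forecast of -11.0 kcal/mol for the reaction energy in electronic energy between the separate, relaxed molecules of the two sides at ωB97M-V/def2-TZVP//B3LYP-D3(BJ)/def2-SVP in the gas phase lies 0.7 kcal/mol over the calculated value and counts as a hit.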